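`CC(C)(C)[N+:7]([B-:8](Cl)(Cl)[CH2:4][CH:1]=[CH2:5])=[CH2:3]>>CC(C)(C)[N:7]([B:8](Cl)Cl)[CH2:3][CH2:5][CH:1]=[CH2:4]`

`Cl[B-:8](Cl)([CH2:4][CH:1]=[CH2:5])[N+:7](C1CCC1)=[CH2:3]>>Cl[B:8](Cl)[N:7](C1CCC1)[CH2:3][CH2:5][CH:1]=[CH2:4]`

The two reactions drawn here belong to one class: read from left to right, each is a transfer of the allyl group from boron to the imine carbon within the adduct of an allylborane with an imine, over a ring of six, giving an aminoborane.

The tert-butyl member and the cyclobutyl member share the same reacting core. Boron B8 holds two chlorines and an allyl group, attached through C4, with C1 in the middle and C5 at the alkene end. B8 is also bonded to nitrogen N7, which has a double bond to the methylene carbon C3. As drawn, B8 carries a formal negative charge and N7 a formal positive one.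

In each reaction, the new bond C5-C3 forms and C4-B8 breaks. C1-C4 rises to a double bond, while C5-C1 and N7-C3 each drop to a single bond. The ring runs through C3, C5, C1, C4, B8 and N7.

The one change is the group on N7. The tert-butyl member has a tert-butyl group there, attached through its quaternary carbon. The cyclobutyl member has a cyclobutyl group, a ring of four carbons attached through one ring carbon. N7 is bonded to C3, which gains the new bond, and to B8, which loses the old one.

Each product is an uncharged aminoborane. N7 carries its group, boron B8 with its two chlorines, and a four-carbon chain running from C3 through C5 and C1 to C4, which ends in a terminal alkene.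

For either member a barrier is the height above the reactant at its lowest located minimum; the kind of energy and the medium stay the same throughout: electronic energy, in the gas phase; gaps of 1.0 kcal/mol or less are left uncalled; no structure is optimised anew for either level: the geometries are those of B3LYP-D3(BJ)/def2-SVP. The members are compared by their boat transition states, and the chair ones are left out.

The barriers at M06-2X/def2-TZVP are 20.3 kcal/mol for the tert-butyl member and 17.3 kcal/mol for the cyclobutyl member; the gap is 3.0 kcal/mol, and the lower barrier is the cyclobutyl member's.

The tert-butyl member comes to a barrier of 21.1 kcal/mol at ωB97M-V/def2-TZVP, the cyclobutyl member to one of 18.1 kcal/mol; the gap is 3.0 kcal/mol, and the lower barrier is the cyclobutyl member's.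

The tert-butyl member's barrier moves by +0.8 kcal/mol from M06-2X/def2-TZVP to ωB97M-V/def2-TZVP, the cyclobutyl member's by +0.8 kcal/mol; the gap, the cyclobutyl member's barrier less the tert-butyl member's, stays at -3.0 kcal/mol: unchanged to the tenth.

With 182 pairs of 134 reactions of this class counted, barriers move by 0.9 kcal/mol in the median, gaps by 0.2 kcal/mol, each taken without its sign; in eight of ten pairs the gap moves by 0.4 kcal/mol at most; 130 of the pairs have a gap that is called at M06-2X/def2-TZVP: at ωB97M-V/def2-TZVP the order is kept in 127 of these, turned round in none and too close to call in 3; the class's count takes in this pair too.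

With a further pair of the class in view, the estimate of the gap at ωB97M-V/def2-TZVP is the gap at M06-2X/def2-TZVP, to within 0.4 kcal/mol in eight cases of ten; against a gap's 0.2 kcal/mol, a barrier's own median move is 0.9 kcal/mol: twice as much or more; the 0.4 kcal/mol comes from the spread of the gaps' moves and says nothing of the error of either level.

The gap of this pair moves by 0.0 kcal/mol, which lies within the 0.4 kcal/mol that covers eight cases of ten; the cyclobutyl member has the lower barrier at M06-2X/def2-TZVP and at ωB97M-V/def2-TZVP alike: the order holds.

How often such an estimate holds was counted on some computed cases of the class; for further cases it may hold less often.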